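`C[Si](C)(C)O[C@H:4]1[CH2:7][CH2:5][C:6]1=O`

Two bonds have to be broken, C5-C7 and C4-C6, and two have to be made double, C5-C6 and C7-C4, in `C[Si](C)(C)O[C@H:4]1[CH2:7][CH2:5][C:6]1=O>>C[Si](C)(C)O[CH:4]=[CH2:7].O=[C:6]=[CH2:5]`.

The step drawn here, read from left to right, is a [2+2] cycloreversion of a cyclobutanone to a ketene and an alkene.

What is the starting molecule? It is a cyclobutanone, `C[Si](C)(C)O[C@H:4]1[CH2:7][CH2:5][C:6]1=O`. Its four-membered ring runs from C4 to C7, on to C5, on to C6 and back to C4. C6 is the carbonyl carbon. C5 and C7 are methylene carbons, each with two hydrogens. C4 stands next to the carbonyl carbon, carries one hydrogen and the trimethylsilyloxy group, and is the one stereocentre of the ring.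

Where does the ring come apart? C5-C7 and C4-C6 are opposite sides of the ring and share no atom. C5-C7 joins the two methylene carbons, and C4-C6 joins the carbon with the silyloxy group to the carbonyl carbon. C5-C7 breaks. C4-C6 breaks. One molecule becomes two, and the ring is lost.

What becomes of the other two ring bonds? C5-C6 and C7-C4 stay in place, and no pair of atoms that was apart in the reactant becomes bonded. No hydrogen moves from one carbon to another. C5-C6 rises to a double bond, and C7-C4 rises to a double bond.

What has been made? One product is ketene, `[CH2:5]=[C:6]=O`, in which C6 now bears two double bonds, one to C5 and one to its oxygen. The other is the alkene `[CH2:7]=[CH:4]O[Si](C)(C)C`, a vinyl ether, in which C4 bears the silyloxy group, one hydrogen and a double bond to the methylene end C7.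

B3LYP-D3(BJ)/def2-SVP, gas phase, for energies, geometries and harmonic frequencies alike; in this class one molecule passes through the saddle point, and both barriers count from the reactant at its lowest located minimum. Zero-point energy is what a molecule's vibrations keep at absolute zero; a barrier takes in its change from starting point to saddle point. The barrier goes from 52.7 kcal/mol in electronic energy to 50.3 kcal/mol with zero-point energy: by -2.4 kcal/mol. Over 44 counted reactions of the class: a median of -2.2 kcal/mol, -2.6 kcal/mol to -2.0 kcal/mol for four in five. For a further reaction of the class: its electronic barrier less 2.2 kcal/mol, margin 0.4 kcal/mol: enough in at least four of five counted reactions. What the median correction gives here, 50.5 kcal/mol, misses the computed 50.3 kcal/mol by 0.2 kcal/mol: inside the margin.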